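`c1ccc([C:9]([CH:2]=[C:5]=[O:1])=[O:6])cc1.CS[C:7]#[CH:8]`

A phenyl ring sits on the carbonyl carbon C9 of the oxoketene, a hydrogen sits on its neighbour C2, and the ketene oxygen O1 sits on C5; on the alkyne, a methylthio group sits on C7 and a hydrogen on C8: `c1ccc([C:9]([CH:2]=[C:5]=[O:1])=[O:6])cc1.CS[C:7]#[CH:8]>>CS[c:7]1[o:6][c:9](-c2ccccc2)[cH:2][c:5](=[O:1])[cH:8]1`. As drawn, from left to right, this step is a [4+2] cycloaddition of an alpha-oxoketene with an alkyne to a 4H-pyran-4-one.

The oxoketene `[O:1]=[C:5]=[CH:2][C:9](=[O:6])c1ccccc1` contains a chain of four heavy atoms, O6, C9, C2 and C5, and O1 stands beyond C5 at the end of the molecule. As drawn, the chain has double bonds at O6-C9 and C2-C5, and C5 also carries a double bond to O1, so C5 is the middle atom of a cumulated pair of double bonds. The alkyne `[CH:8]#[C:7]SC` offers the triple bond C7-C8, and its two carbons differ: C7 bears sulfur, while C8 bears hydrogen. The two ends of the four-atom chain, O6 and C5, are the atoms that meet the alkyne carbons. Two bonds form: O6-C7 joins the ketone oxygen to the sulfur-bearing carbon, and C5-C8 joins the ketene carbon to the hydrogen-bearing carbon. In the same step, O6-C9 drops to a single bond, C2-C5 drops to a single bond, C9-C2 rises to a double bond, and C7-C8 drops from a triple to a double bond. The product `CS[c:7]1[cH:8][c:5](=[O:1])[cH:2][c:9](-c2ccccc2)[o:6]1` holds a new six-membered ring with O6 as its ring oxygen, now bonded to both C7 and C9; C7 still bears the methylthio group, C9 the phenyl ring, and C5 bears O1 as a ring carbonyl group and is now bonded to C8.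

Gas phase, electronic energies, barriers from the separated molecules; the geometries come from B3LYP-D3(BJ)/def2-SVP. At B3LYP-D3(BJ)/def2-SVP this step's barrier is 5.2 kcal/mol, at ωB97M-V/def2-TZVP 13.2 kcal/mol: a move by +8.0 kcal/mol. Among the 127 steps of its class computed alike the median move is +7.4 kcal/mol; between +6.1 kcal/mol and +8.2 kcal/mol lie eight of ten: this step lies inside that span. A next step of this class computed alike: its barrier at B3LYP-D3(BJ)/def2-SVP plus the class's median, give or take 1.3 kcal/mol, is what to expect at ωB97M-V/def2-TZVP: it held in eight of ten or more of these steps. This step's own sum, 12.6 kcal/mol, misses its barrier at ωB97M-V/def2-TZVP by 0.6 kcal/mol: within the allowance; taken as it is, the barrier at B3LYP-D3(BJ)/def2-SVP misses that at ωB97M-V/def2-TZVP by 8.0 kcal/mol; this step is itself among the 127 steps counted.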